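How much does the barrier of this step depend on the kind of calculation, and what do I allow for on a next step like it?

Begin with the groups on the reacting atoms, which can be read straight off the drawing: `CNC(=O)[C@@H:2]([C:1]#[CH:5])[O:8][CH:7]=[CH2:4]>>CNC(=O)[CH:2]=[C:1]=[CH:5][CH2:4][CH:7]=[O:8]`. As drawn, from left to right, this step is a propargyl Claisen-type [3,3]-sigmatropic rearrangement to an allene.

In the reactant, C2 bears a hydrogen, the carbonyl carbon of an amide group whose nitrogen carries a methyl group, the alkyne carbon C1, and the ether oxygen O8. The alkyne is terminal: C1 is triply bonded to C5, and C5 bears one hydrogen. O8 links C2 to C7. C7 bears one hydrogen and is double-bonded to C4, a methylene end. So the chain of reacting atoms runs C4, C7, O8, C2, C1, C5, and its two ends are C4 and C5.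

Now take the bonds one at a time. C4-C5 forms, a new carbon-carbon single bond that joins those two ends. O8-C2 breaks, and the oxygen is lost from C2. Four bonds change their order as drawn: C7-O8 rises to a double bond, C2-C1 rises to a double bond, C4-C7 drops to a single bond, and C1-C5 drops to a double bond. At the saddle point, the reacting atoms form a ring of six atoms.

What is new in the product, `CNC(=O)[CH:2]=[C:1]=[CH:5][CH2:4][CH:7]=[O:8]`, is an allene with the amide group on its C2 end, and an aldehyde group at C7, linked through the methylene C4 to the allene end C5.

Both barriers are electronic energies in the gas phase, counted from the reactant at its lowest located minimum, on geometries from B3LYP-D3(BJ)/def2-SVP. Between M06-2X/def2-TZVP and ωB97M-V/def2-TZVP this step's barrier moves by -1.6 kcal/mol: from 35.3 kcal/mol to 33.7 kcal/mol. Among the 112 steps of its class computed alike the median move is -1.2 kcal/mol; between -1.8 kcal/mol and -0.9 kcal/mol lie eight of ten: this step lies inside that span. For a next step of this class computed alike: add the class's median to the barrier at M06-2X/def2-TZVP and allow for 0.6 kcal/mol: so near the sum came to the barrier at ωB97M-V/def2-TZVP in eight of ten or more of these steps. Held against this step: the sum, 34.1 kcal/mol, lies 0.4 kcal/mol from the barrier at ωB97M-V/def2-TZVP, 33.7 kcal/mol: inside the allowance.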